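What sits on and next to the atoms that must move? The reaction as drawn is `Fc1cc(F)cc([S@@:5]([S:8][CH3:3])=[O:2])c1>>[CH2:3]=[S:8].Fc1cc(F)cc([S:5][OH:2])c1`. S5 carries the oxygen O2 and a difluorophenyl ring, and it is bonded to S8. S8 carries a methyl group, whose carbon is C3, and H3 is one of the hydrogens on C3. What has to change? H3-C3 breaks, H3-O2 forms, S8-S5 breaks, S5-O2 drops from a double to a single bond, and C3-S8 gains double-bond character. As drawn, from left to right, this step is a syn elimination of a thiosulfinate over five centres, giving a thiocarbonyl compound and a sulfenic acid.

What could be anticipated from these structures alone? The forecaster reasoned that a methyl carbon without allylic or benzylic activation would hold H3 strongly. It judged the sulfinyl oxygen a weak base and the hydrogen transfer costly. Those costs should lift the barrier over that of an activated thiosulfinate. The aryl ring was thought to stand too remote from the hydrogen transfer to shift the barrier much. The forecaster mistook the sulfur-sulfur bond, which in a thiosulfinate is weak, for a strong one, and reasoned that this bond and a carbon-hydrogen bond would be traded for an oxygen-hydrogen bond and a weak carbon-sulfur pi bond. It expected an uphill fragmentation to a reactive sulfenic acid.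

How high is the climb? One convention has to come first: unless the sentence names something else, read every energy as electronic energy at ωB97M-V/def2-TZVP on geometries from B3LYP-D3(BJ)/def2-SVP in the gas phase and every barrier as measured from the reactant at its lowest located minimum. The calculation gives a barrier of 29.8 kcal/mol above the reactant at its lowest located minimum, in electronic energy at ωB97M-V/def2-TZVP//B3LYP-D3(BJ)/def2-SVP in the gas phase. The blind forecast of 36.0 kcal/mol for the barrier in electronic energy above the reactant at its lowest located minimum at ωB97M-V/def2-TZVP//B3LYP-D3(BJ)/def2-SVP in the gas phase lies 6.2 kcal/mol over the calculated value.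

From where is that barrier counted? The minimum at the reactant end of the path is a starting point of its own. Counting from there yields a barrier of 29.8 kcal/mol above the minimum at the reactant end of the path, in electronic energy at ωB97M-V/def2-TZVP//B3LYP-D3(BJ)/def2-SVP in the gas phase.

Does the number depend on the method? Keep the structures and change the method: level after level on the same structures (the saddle point and the minima on both sides, from B3LYP-D3(BJ)/def2-SVP), the barrier in electronic energy above the reactant at its lowest located minimum in the gas phase reads 18.0 kcal/mol at B3LYP-D3(BJ)/def2-SVP, 21.6 kcal/mol at B3LYP/6-31G(d), 22.5 kcal/mol at B3LYP-D3(BJ)/6-31G(d), 24.5 kcal/mol at ωB97X-D/6-311+G(d,p) and 29.8 kcal/mol at ωB97M-V/def2-TZVP. How far does each level stand from the one that supplied the geometries? For the first comparison, with B3LYP-D3(BJ)/def2-SVP as the reference, B3LYP/6-31G(d)//B3LYP-D3(BJ)/def2-SVP gives a barrier, counted from the reactant at its lowest located minimum, that is 3.6 kcal/mol higher, in electronic energy in the gas phase. Next, with B3LYP-D3(BJ)/def2-SVP as the reference, B3LYP-D3(BJ)/6-31G(d)//B3LYP-D3(BJ)/def2-SVP gives a barrier, counted from the reactant at its lowest located minimum, that is 4.5 kcal/mol higher, in electronic energy in the gas phase. For the third, with B3LYP-D3(BJ)/def2-SVP as the reference, ωB97X-D/6-311+G(d,p)//B3LYP-D3(BJ)/def2-SVP gives a barrier, counted from the reactant at its lowest located minimum, that is 6.5 kcal/mol higher, in electronic energy in the gas phase.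

What does a continuum around the molecule do? The barrier, counted from the reactant at its lowest located minimum, moves by 1.0 kcal/mol on the way from the gas phase into a conductor-like polarizable continuum model of acetonitrile, at B3LYP-D3(BJ)/def2-SVP, in electronic energy: the two values count as about the same. With the second model of that solvent, the barrier, counted from the reactant at its lowest located minimum, moves by 0.5 kcal/mol on the way from the gas phase into the SMD (solvation model based on density) continuum model of acetonitrile, at B3LYP-D3(BJ)/def2-SVP, in electronic energy: the two values count as about the same. Turning to the other solvent, the barrier, counted from the reactant at its lowest located minimum, moves by 0.5 kcal/mol on the way from the gas phase into a conductor-like polarizable continuum model of toluene, at B3LYP-D3(BJ)/def2-SVP, in electronic energy: the two values count as about the same. With its second model, the barrier, counted from the reactant at its lowest located minimum, moves by 0.1 kcal/mol on the way from the gas phase into the SMD (solvation model based on density) continuum model of toluene, at B3LYP-D3(BJ)/def2-SVP, in electronic energy: the two values count as about the same.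

Where does the step lead? The path shows a reaction energy that comes to 12.1 kcal/mol between the minima at the two ends of the path, in electronic energy at B3LYP-D3(BJ)/def2-SVP in the gas phase. Its ends also carry a reaction energy that comes to 21.8 kcal/mol between the minima at the two ends of the path, in electronic energy at ωB97M-V/def2-TZVP//B3LYP-D3(BJ)/def2-SVP in the gas phase. The products show a reaction energy that comes to 25.2 kcal/mol between the separate, relaxed molecules of the two sides, in electronic energy at ωB97M-V/def2-TZVP//B3LYP-D3(BJ)/def2-SVP in the gas phase. The blind forecast of 24.0 kcal/mol for the reaction energy in electronic energy between the separate, relaxed molecules of the two sides at ωB97M-V/def2-TZVP//B3LYP-D3(BJ)/def2-SVP in the gas phase lies 1.2 kcal/mol under the calculated value and counts as a hit.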